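`C[CH2:4][OH:9].C[C@@H](F)[CH:8]=[O:1]`

Question: for the hydrogen transfer between the two molecules below, how high is the barrier at each of five levels of theory, and how far does the number differ from one level to the next?

In the alcohol, C4 carries a methyl group, the hydroxyl group O9-H9 and the hydrogen H4. In the second molecule, C8 is the carbonyl carbon, double-bonded to O1, and it stands next to a stereocentre that bears a fluorine, a methyl group and a hydrogen. The reaction as drawn is `C[CH2:4][OH:9].C[C@@H](F)[CH:8]=[O:1]>>C[CH:4]=[O:9].C[C@@H](F)[CH2:8][OH:1]`. As drawn, from left to right, this step is an uncatalysed transfer of two hydrogens from an alcohol to a carbonyl group. H4 passes from C4 to C8, and H9 passes from O9 to O1. Two bonds break, H4-C4 and O9-H9, and two form, H4-C8 and H9-O1. C4-O9 rises to a double bond, and C8-O1 drops to a single bond. The stereocentre is drawn alike on both sides.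

The saddle point and the minima on both sides were optimised at B3LYP-D3(BJ)/def2-SVP in gas phase, and every other level is a single point on those geometries. Throughout, energies are given in electronic energy at B3LYP-D3(BJ)/def2-SVP in the gas phase and a barrier is counted from the separated molecules, unless something else is named. What does each of the four other levels do to the barrier? In which direction does each shift point, and how large is it?

The first single point changes the basis set alone. Set against B3LYP-D3(BJ)/def2-SVP, B3LYP-D3(BJ)/6-31G(d)//B3LYP-D3(BJ)/def2-SVP raises the barrier, counted from the separated molecules, by 3.3 kcal/mol; both barriers are in electronic energy in the gas phase. The next level, PBE0-D3(BJ)/def2-TZVP, brings another functional and another basis set. Set against B3LYP-D3(BJ)/def2-SVP, PBE0-D3(BJ)/def2-TZVP//B3LYP-D3(BJ)/def2-SVP raises the barrier, counted from the separated molecules, by 1.4 kcal/mol; both barriers are in electronic energy in the gas phase. Then ωB97M-V/def2-TZVP keeps that basis set and changes the functional. Set against B3LYP-D3(BJ)/def2-SVP, ωB97M-V/def2-TZVP//B3LYP-D3(BJ)/def2-SVP raises the barrier, counted from the separated molecules, by 8.7 kcal/mol; both barriers are in electronic energy in the gas phase. The final level, ωB97X-D/6-311+G(d,p), has a functional and a basis set of its own. Set against B3LYP-D3(BJ)/def2-SVP, ωB97X-D/6-311+G(d,p)//B3LYP-D3(BJ)/def2-SVP raises the barrier, counted from the separated molecules, by 8.0 kcal/mol; both barriers are in electronic energy in the gas phase.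

How high, then, is the barrier itself at each level, taken in the same order? Keeping the structures of the saddle point and of the minima on both sides as B3LYP-D3(BJ)/def2-SVP gave them, the barrier in electronic energy above the separated molecules in the gas phase is 16.8 kcal/mol at B3LYP-D3(BJ)/def2-SVP, 20.1 kcal/mol at B3LYP-D3(BJ)/6-31G(d), 18.2 kcal/mol at PBE0-D3(BJ)/def2-TZVP, 25.5 kcal/mol at ωB97M-V/def2-TZVP and 24.8 kcal/mol at ωB97X-D/6-311+G(d,p).

Now the energy between the two sides of the step, with the levels in the same order. The geometry's own level carries a reaction energy of -5.2 kcal/mol at B3LYP-D3(BJ)/def2-SVP in the gas phase, in electronic energy, between the separate, relaxed molecules of the two sides. With the changed basis set comes a reaction energy of -5.1 kcal/mol at B3LYP-D3(BJ)/6-31G(d)//B3LYP-D3(BJ)/def2-SVP in the gas phase, in electronic energy, between the separate, relaxed molecules of the two sides. The third level has a reaction energy of -4.7 kcal/mol at PBE0-D3(BJ)/def2-TZVP//B3LYP-D3(BJ)/def2-SVP in the gas phase, in electronic energy, between the separate, relaxed molecules of the two sides. The final two levels stand at a reaction energy of -4.9 kcal/mol at ωB97M-V/def2-TZVP//B3LYP-D3(BJ)/def2-SVP in the gas phase, in electronic energy, between the separate, relaxed molecules of the two sides and a reaction energy of -4.8 kcal/mol at ωB97X-D/6-311+G(d,p)//B3LYP-D3(BJ)/def2-SVP in the gas phase, in electronic energy, between the separate, relaxed molecules of the two sides.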